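Student: In `C[C:9](=O)[NH:8][N:1]=[CH2:6]>>C[C:9](=O)[N+:1](=[CH2:6])[NH-:8]`, which bonds have to be made and broken, and how does the barrier of that step come out?

Tutor: C9-N1 is the bond to be made, and N8-C9 is the bond to be broken. The class of this step gathers steps that start from one molecule, drawn from two public data sets and recomputed at one level, in each of which, as here, a carbon-nitrogen bond forms and a carbon-nitrogen bond breaks. The class takes in which changing bonds share an atom and leaves out all else in a structure; in size the members go up to 9 non-hydrogen atoms.

Let us go through the drawing patiently. The reactant is one neutral open chain, and neither nitrogen in it carries a formal charge. C9 is the carbonyl carbon of an acetyl group: it carries a methyl group and a doubly bonded oxygen, and its third bond goes to N8. N8 bears one hydrogen and a single bond to N1. N1 has two neighbours as drawn, N8 and the carbon C6, to which it is doubly bonded. C6 is a methylene end with two hydrogens. In the step the acetyl group passes from N8 to the neighbouring nitrogen N1, and the two changing bonds share C9. In the product N1 has three neighbours, C9, C6 and N8, and bears a formal positive charge. N8 now bears a formal negative charge, with its hydrogen and N1 as its two neighbours. The two formal charges stand on adjacent nitrogens, and the product has no net charge.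

The two barriers told here count from the minimum at the reactant end of the path; in this class one molecule passes through the saddle point; all at B3LYP-D3(BJ)/def2-SVP in the gas phase, the geometries and harmonic frequencies too. The energy that vibrations keep at absolute zero, the zero-point energy, differs between starting point and saddle point: that difference is added to the electronic barrier. The electronic barrier of this step, 64.4 kcal/mol, becomes 62.4 kcal/mol with zero-point energy: the correction amounts to -2.0 kcal/mol. The class is counted over 49 steps: their median correction is -2.2 kcal/mol, and four in five of them fall between -3.1 kcal/mol and -1.4 kcal/mol; the step told here lies inside that range. With only the electronic barrier of a further step in hand: take off 2.2 kcal/mol, keep 0.9 kcal/mol as margin; at least four of five counted steps lay inside. Here: 62.2 kcal/mol with the median correction, 62.4 kcal/mol by the calculation: 0.2 kcal/mol apart, inside the margin.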